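How high is the barrier when the carbamate in this molecule turns about its nitrogen? Hold that question, and look first at the drawing: `Cc1cccc(C#C[C@@]2(O)C[CH2:2][N:3]([C:1]([O:6][CH3:5])=[O:7])[C:4]3(CCC3)C2)c1`. OrbMol v2 (a neural network potential) gave both energies and geometries. Take the drawing atom by atom. You have a piperidine ring with N3 as its nitrogen. Go round the ring from N3 and you meet C2, a plain methylene, then another methylene, then a carbon bearing a hydroxyl group and an alkyne, then a further methylene, then C4. The alkyne runs out to a benzene ring carrying a methyl group. C4 is a spiro carbon, the shared corner of the piperidine and a cyclobutane, and it holds no hydrogen. Outside the ring, N3 carries C1, the carbonyl carbon of a methyl carbamate: C1 holds O7, the carbonyl oxygen, and O6, which leads on to the methyl carbon C5.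

What kind of motion are you looking at? No bond forms or breaks: this is a rotation about the bond from carbon to nitrogen in a carbamate. The axis is C1-N3, and its flanks differ: a methylene on the side of C2, a spiro carbon with its cyclobutane on the side of C4.

The drawing leaves several things open. Where does O7 sit at each end of the turn? The side of O7 is held by C2 in the form it leaves and by C4 in the form it reaches. How far does the group swing? In the form it leaves the dihedral angle O7-C1-N3-C2 is about 20°, at the transition state 69°, in the form it reaches about 155°. The torsion angle O7-C1-N3-C4 reads -61° in the transition structure, against about 160° in the form it leaves and about 5° in the form it reaches. Where do the ring neighbours stand at the top of the climb? At the saddle point both groups on N3 lean toward O7, one on each face of the carbonyl plane. What does the axis itself do? C1-N3 runs from 1.37 Å through 1.42 Å at the saddle point to 1.37 Å. And the shape at N3? The total of the bond angles around N3 reads about 340° in the transition state, against 349° in the form it leaves and 351° in the form it reaches. The potential was fitted to ωB97M-V with def2-TZVPD.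

Now the rest of the carbamate. Does the carbonyl bond respond? C1-O7 stays at 1.21 Å throughout. And the bond to the other oxygen? C1-O6 is 1.35 Å in the form it leaves, 1.34 Å in the transition structure and 1.35 Å in the form it reaches. At the transition state the twist about O6-C1 (zero when flat) comes to about 0°; it is about 5° in the form it leaves and about 0° in the form it reaches.

That settles the shape; now for your first question. Numbers mean gas-phase electronic energy, counted from the starting form. The answer is a climb of 12.0 kcal/mol to the saddle point. The barrier comes from a single starting conformer. What about the far end of the turn? The second minimum sits 2.7 kcal/mol above the first. From that minimum you face a barrier of 9.3 kcal/mol for the way back. Only one of the two paths over the top was calculated.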